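`CC(=O)[N-:8][N+:6](C)=[CH2:9].c1cncc([C:7]#[CH:4])c1`

I start with what is drawn. N8 carries an acetyl group and a formal negative charge. It is bonded to N6, which carries a methyl group and a formal positive charge. N6 is double-bonded to C9, a methylene end. The other molecule has a triple bond, C4-C7. C7 bears the pyridyl group, and C4 bears only a hydrogen. Here is the reaction: `CC(=O)[N-:8][N+:6](C)=[CH2:9].c1cncc([C:7]#[CH:4])c1>>CC(=O)[N:8]1[N:6](C)[CH2:9][CH:4]=[C:7]1c1cccnc1`.

I read the change off the drawing. Two bonds form, C9-C4 and N8-C7. C9-N6 drops to a single bond, and C4-C7 drops to a double bond. The product holds a five-membered ring.

The step drawn here, read from left to right, is a 1,3-dipolar cycloaddition of an azomethine imine to an alkyne.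

How hard should this be? The forecaster reasoned that the acetyl group on N8 would steady the dipole. It reasoned that conjugation with the pyridyl group would steady the alkyne. Both effects should raise the energy needed to distort the partners. Bending the linear alkyne should cost energy too, and losing extended conjugation should add to that.

And the overall change? The forecaster judged that trading a triple bond and a delocalised dipole for two new bonds and a ring double bond would run downhill. It expected the lost delocalisation into the acetyl group and a loss of pyridyl conjugation to temper that gain, but it was mistaken about the pyridyl group, which stays conjugated with the C4-C7 double bond in the product.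

Now I want the height of the climb, so I fix the terms: the level is ωB97M-V/def2-TZVP//B3LYP-D3(BJ)/def2-SVP in the gas phase, the energies are given in electronic energy and a barrier is counted from the separated molecules, unless something else is named. The calculation finds a barrier that comes to 12.2 kcal/mol above the separated molecules, in electronic energy at ωB97M-V/def2-TZVP//B3LYP-D3(BJ)/def2-SVP in the gas phase. The blind forecast of 16.0 kcal/mol for the barrier in electronic energy above the separated molecules at ωB97M-V/def2-TZVP//B3LYP-D3(BJ)/def2-SVP in the gas phase turned out 3.8 kcal/mol too high.

I stay at the same saddle point and change the kind of energy, one move at a time. The first move brings in the vibrations, and I write down a barrier that comes to 12.8 kcal/mol above the separated molecules, in electronic energy with zero-point energy at ωB97M-V/def2-TZVP//B3LYP-D3(BJ)/def2-SVP in the gas phase. Next comes a barrier that comes to 12.6 kcal/mol above the separated molecules, in enthalpy at ωB97M-V/def2-TZVP//B3LYP-D3(BJ)/def2-SVP in the gas phase.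

The free energy of activation is the gap in free energy between the starting molecules and the saddle point, the quantity that enters the rate of the step. I take the harmonic treatment first and note a barrier that comes to 25.6 kcal/mol above the separated molecules, in free energy (harmonic, 1 atm) at ωB97M-V/def2-TZVP//B3LYP-D3(BJ)/def2-SVP in the gas phase. Treating the low modes differently gives a barrier that comes to 26.5 kcal/mol above the separated molecules, in free energy (low modes after Grimme, 1 atm) at ωB97M-V/def2-TZVP//B3LYP-D3(BJ)/def2-SVP in the gas phase. I go back to the harmonic modes and change the standard state, which leaves a barrier that comes to 23.7 kcal/mol above the separated molecules, in free energy (harmonic, 1 M) at ωB97M-V/def2-TZVP//B3LYP-D3(BJ)/def2-SVP in the gas phase. Both changes at once give a barrier that comes to 24.6 kcal/mol above the separated molecules, in free energy (low modes after Grimme, 1 M) at ωB97M-V/def2-TZVP//B3LYP-D3(BJ)/def2-SVP in the gas phase.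

That settles the climb, and I turn to where the step leads. The path has a reaction energy that comes to -57.4 kcal/mol between the minima at the two ends of the path, in electronic energy at ωB97M-V/def2-TZVP//B3LYP-D3(BJ)/def2-SVP in the gas phase. I also note a reaction energy that comes to -56.1 kcal/mol between the minima at the two ends of the path, in electronic energy at B3LYP-D3(BJ)/def2-SVP in the gas phase. I finish with a reaction energy that comes to -62.4 kcal/mol between the separate, relaxed molecules of the two sides, in electronic energy at ωB97M-V/def2-TZVP//B3LYP-D3(BJ)/def2-SVP in the gas phase. The blind forecast of -47.0 kcal/mol for the reaction energy in electronic energy between the separate, relaxed molecules of the two sides at ωB97M-V/def2-TZVP//B3LYP-D3(BJ)/def2-SVP in the gas phase turned out 15.4 kcal/mol too high.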